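I start with the drawing: `CS/[CH:3]=[CH:2]/[CH:9]=[CH2:1].FC(F)[CH:7]=[O:4]>>CS[C@@H:3]1[CH:2]=[CH:9][CH2:1][C@H:7](C(F)F)[O:4]1`. C3 carries a sulfur atom with a methyl group on it. C1 is a bare methylene end. C7 is the aldehyde carbon and carries the difluoromethyl group, and O4 is its oxygen.

As drawn, from left to right, this step is a hetero-Diels-Alder reaction of a diene with a heterodienophile.

I fix the bonds now. Two bonds must form, C1-C7 and C3-O4. C9-C2 rises to a double bond. C1-C9, C2-C3 and C7-O4 each drop to a single bond. The drawn product has a ring of six atoms, with O4 bonded to both C3 and C7.

Next, the saddle point. In the calculation the reacting atoms form a ring of six atoms there, and the shape is endo, with the difluoromethyl group as the reference group. The saddle point and the minima on both sides were optimised at B3LYP-D3(BJ)/def2-SVP. Every other level here is a single-point energy on those structures.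

Two questions are open. How high is the barrier at the geometry's own level? And how far does the number differ from one level to the next?

I take the own level to begin with. The level is B3LYP-D3(BJ)/def2-SVP in the gas phase, the energies are given in electronic energy and a barrier is counted from the separated molecules, unless something else is named. The calculation gives a barrier of 7.0 kcal/mol in electronic energy above the separated molecules at B3LYP-D3(BJ)/def2-SVP in the gas phase. Beside it stands a -35.4 kcal/mol reaction energy in electronic energy between the separate, relaxed molecules of the two sides at B3LYP-D3(BJ)/def2-SVP in the gas phase.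

Now I change the functional and keep the basis set, which brings me to PBE0-D3(BJ)/def2-SVP. Here I get a barrier of 5.1 kcal/mol in electronic energy above the separated molecules at PBE0-D3(BJ)/def2-SVP//B3LYP-D3(BJ)/def2-SVP in the gas phase. With it comes a -43.6 kcal/mol reaction energy in electronic energy between the separate, relaxed molecules of the two sides at PBE0-D3(BJ)/def2-SVP//B3LYP-D3(BJ)/def2-SVP in the gas phase. I note the shift: from B3LYP-D3(BJ)/def2-SVP to PBE0-D3(BJ)/def2-SVP//B3LYP-D3(BJ)/def2-SVP the barrier, counted from the separated molecules, falls by 1.9 kcal/mol; both barriers are in electronic energy in the gas phase.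

On to the next two levels, which have one basis set in common. I take M06-2X/6-311+G(d,p) to begin with. That level yields a barrier of 10.7 kcal/mol in electronic energy above the separated molecules at M06-2X/6-311+G(d,p)//B3LYP-D3(BJ)/def2-SVP in the gas phase. Its partner number is a -37.3 kcal/mol reaction energy in electronic energy between the separate, relaxed molecules of the two sides at M06-2X/6-311+G(d,p)//B3LYP-D3(BJ)/def2-SVP in the gas phase. From B3LYP-D3(BJ)/def2-SVP to M06-2X/6-311+G(d,p)//B3LYP-D3(BJ)/def2-SVP the barrier, counted from the separated molecules, rises by 3.7 kcal/mol; both barriers are in electronic energy in the gas phase.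

I move to ωB97X-D/6-311+G(d,p). The saddle point now stands at a barrier of 12.2 kcal/mol in electronic energy above the separated molecules at ωB97X-D/6-311+G(d,p)//B3LYP-D3(BJ)/def2-SVP in the gas phase. The two sides are separated by a -33.9 kcal/mol reaction energy in electronic energy between the separate, relaxed molecules of the two sides at ωB97X-D/6-311+G(d,p)//B3LYP-D3(BJ)/def2-SVP in the gas phase. From B3LYP-D3(BJ)/def2-SVP to ωB97X-D/6-311+G(d,p)//B3LYP-D3(BJ)/def2-SVP the barrier, counted from the separated molecules, rises by 5.2 kcal/mol; both barriers are in electronic energy in the gas phase.

One level remains, ωB97M-V/def2-TZVP, with a basis set of its own. The calculation arrives at a barrier of 13.2 kcal/mol in electronic energy above the separated molecules at ωB97M-V/def2-TZVP//B3LYP-D3(BJ)/def2-SVP in the gas phase. Next to that I write a -34.3 kcal/mol reaction energy in electronic energy between the separate, relaxed molecules of the two sides at ωB97M-V/def2-TZVP//B3LYP-D3(BJ)/def2-SVP in the gas phase. From B3LYP-D3(BJ)/def2-SVP to ωB97M-V/def2-TZVP//B3LYP-D3(BJ)/def2-SVP the barrier, counted from the separated molecules, rises by 6.2 kcal/mol; both barriers are in electronic energy in the gas phase.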